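`N#C[C:8]#[N+:7][N-:6]c1ccccc1.CS(=O)(=O)[C:2]#[N:5]`

Notes on this one, groups before anything else. C8 carries a cyano group and is drawn triple-bonded to N7, which holds the formal plus charge. N7 is bonded to N6, which holds the formal minus charge and carries a phenyl ring. So the chain C8, N7, N6 has a substituent at each end. In the other molecule, C2 carries a methylsulfonyl group and is drawn triple-bonded to N5. The sulfur there holds two oxygens and a methyl group as well as C2. The step as drawn: `N#C[C:8]#[N+:7][N-:6]c1ccccc1.CS(=O)(=O)[C:2]#[N:5]>>CS(=O)(=O)[c:2]1[n:6](-c2ccccc2)[n:7][c:8](C#N)[n:5]1`. The step drawn here, read from left to right, is a 1,3-dipolar cycloaddition of a nitrile imine to a cyano group.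

Reading the right side of the drawing: two bonds form, C8-N5 and N6-C2. The product has a five-membered ring made of two carbons and three nitrogens. Going round it, the atoms run C2, N6, N7, C8, N5 and back to C2. N7 still stands between N6 and C8, as on the left. The phenyl ring stays on N6, the cyano group stays on C8 and the methylsulfonyl group stays on C2. C8-N7 and N5-C2 are drawn triple on the left and stand as ring bonds on the right.

Now the path. The setting, unless another is named: electronic energy, B3LYP-D3(BJ)/def2-SVP, the gas phase, with a barrier measured from the complex of the two partners. By bond order is meant the Wiberg bond order in the IAO basis, by charge the IAO charge.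

Look at the two pairs of atoms, C8 with N5 and N6 with C2: at 2% of the stretch of the path in which the bonds change, the electronic energy at B3LYP-D3(BJ)/def2-SVP in the gas phase is 4.2 kcal/mol above the complex of the two partners, with C8-N5 at 2.55 Å (bond order 0.07), N6-C2 at 2.44 Å (0.10).

Where does the transition state lie? 28% of the stretch of the path in which the bonds change lies before the transition state. What separates C8 from N5 and N6 from C2 there? At 28% of the stretch of the path in which the bonds change, the electronic energy at B3LYP-D3(BJ)/def2-SVP in the gas phase is 6.5 kcal/mol above the complex of the two partners, with C8-N5 at 2.24 Å (bond order 0.21), N6-C2 at 2.22 Å (0.23). How high is the barrier? The climb comes out as a barrier of 6.5 kcal/mol at B3LYP-D3(BJ)/def2-SVP in the gas phase, in electronic energy, above the complex of the two partners. Beside it stands a barrier of 8.0 kcal/mol at ωB97M-V/def2-TZVP//B3LYP-D3(BJ)/def2-SVP in the gas phase, in electronic energy, above the complex of the two partners. How far have C8-N5 and N6-C2 come at the transition state? The two forming bonds have made 16% of their change in bond order at the transition state, on average: by that measure (under 40% early, over 60% late) it is early; where it lies on the way, in per cent of the stretch, is another measure. Along the path the bonds change in one stage.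

Beyond the transition state, C8-N5 and N6-C2 are again the bonds to watch: at 74% of the stretch of the path in which the bonds change, the electronic energy at B3LYP-D3(BJ)/def2-SVP in the gas phase is 27.3 kcal/mol below the complex of the two partners, with C8-N5 at 1.61 Å (bond order 0.94), N6-C2 at 1.76 Å (0.81). From the point at 74% of that stretch the energy has 50.8 kcal/mol yet to fall to the minimum at the product end of the path. The calculation gives a reaction energy of -78.1 kcal/mol at B3LYP-D3(BJ)/def2-SVP in the gas phase, in electronic energy, between the minima at the two ends of the path.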